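`CC(=O)C(C)(C)[C:2]#[CH:7].C[S:1][OH:4]`

C2-H4, C7-S1 and O4-H4 are the bonds to look at in `CC(=O)C(C)(C)[C:2]#[CH:7].C[S:1][OH:4]>>CC(=O)C(C)(C)/[CH:2]=[CH:7]/[S@@:1](C)=[O:4]`. The step drawn here, read from left to right, is a syn addition of a sulfenic acid to an alkyne over five centres, giving the vinyl sulfoxide. The alkyne is terminal: C7 carries one hydrogen, and C2 carries a carbon that bears two methyl groups and an acetyl group. In the sulfenic acid, S1 carries a methyl group and O4, and O4 carries H4. H4 passes from O4 to C2: O4-H4 breaks and C2-H4 forms. S1 bonds to the terminal carbon, and C7-S1 forms. C2-C7, a triple bond in the alkyne, is drawn as a double bond in the product, where C2 and C7 each carry one hydrogen. The sulfur-oxygen bond, drawn single in the acid, is drawn double in the product. The sulfur there is a stereocentre, with its methyl group, its oxygen and C7 around it. Across the C2-C7 double bond, S1 and H4 stand on the same side, and S1 and the carbon substituent on C2 stand on opposite sides. The geometries are those optimised in the gas phase, and a solvent model enters by single-point energies on them; barriers are told in electronic energy, at B3LYP-D3(BJ)/def2-SVP; each barrier stands above the separated molecules. This step's barrier is 8.8 kcal/mol in the gas phase and 11.1 kcal/mol in a conductor-like polarizable continuum model of acetonitrile: the change of medium shifts the barrier by +2.3 kcal/mol. Among the steps counted for the class, 338 in all, a median shift of +3.0 kcal/mol is found, and a span of +2.3 kcal/mol to +3.7 kcal/mol for eight of ten; this step belongs to those counted and lies at the lower edge of that span. As for a further step of this class, add 3.0 kcal/mol to the value in the gas phase, and the result estimates that step's barrier in the conductor-like model of acetonitrile, plus or minus 0.7 kcal/mol, the span's greatest distance from the median; no error of a continuum model is in that margin, only the spread of the shift. Worked through for this step, 8.8 kcal/mol plus 3.0 kcal/mol equals 11.8 kcal/mol, beside 11.1 kcal/mol computed in the conductor-like model of acetonitrile; the gap, 0.7 kcal/mol, lies inside the margin; without the 3.0 kcal/mol of the rule the gap is 2.3 kcal/mol.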